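The bonds to be made and broken stand in the reaction `[H]/N=[CH:6]/[NH:1]C.CO[C:9](C)=[CH2:8]>>[H]/N=[CH:6]/[CH2:8][C:9](C)(OC)[NH:1]C`. C8-C6 forms and C9-N1 forms, N1-C6 breaks, and C9-C8 drops to a single bond. Two bonds form and one breaks, and all the bonds named here lie among the same four atoms: N1, C6, C8 and C9.

On the left stand two molecules. In `[H]/N=[CH:6]/[NH:1]C`, C6 carries N1, which bears a methyl group and a hydrogen, and also a second nitrogen, joined to C6 by a double bond. In `CO[C:9](C)=[CH2:8]`, C9 carries a methoxy group and a methyl group, and C8 is a methylene end joined to C9 by a double bond. On the right, `[H]/N=[CH:6]/[CH2:8][C:9](C)(OC)[NH:1]C` has C8 joined to both C6 and C9, and C9 holds N1 beside its methoxy and methyl groups. The double bond from C6 to the second nitrogen stands on both sides. C8 and C9 thus end up between C6 and N1, in a chain of four atoms. At the transition state the reacting atoms form a ring of four atoms.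

The drawings show the two ends of the change and leave the way between them open. Where on the path does the transition state lie, how high does it stand, and do the bonds change together or one after the other? In what comes, energies are given in electronic energy at B3LYP-D3(BJ)/def2-SVP in the gas phase, unless something else is named, and a barrier is counted from the complex of the two partners, and the bond orders are of Wiberg's kind, in the IAO basis.

Start with the three distances in the ring of four atoms: the two that are to become bonds and the one that is to break. At 26% of the stretch of the path in which the bonds change the electronic energy at B3LYP-D3(BJ)/def2-SVP in the gas phase is 58.7 kcal/mol above the complex of the two partners, with C8-C6 at 1.92 Å (bond order 0.46), C9-N1 at 2.16 Å (0.19), N1-C6 at 1.49 Å (0.92).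

Where, then, does the transition state lie? The transition state lies at 36% of the stretch of the path in which the bonds change, and judged by how far the bond changes have come, the transition state is central. Which bond has come further at that place? C8-C6 is further along than C9-N1 at the transition state, and at the transition state, C8-C6 is further along than N1-C6.

How high does the saddle point stand? Here the climb comes out as a barrier in electronic energy above the complex of the two partners at B3LYP-D3(BJ)/def2-SVP in the gas phase that comes to 62.1 kcal/mol. Beside it stands a barrier in electronic energy above the complex of the two partners at ωB97M-V/def2-TZVP//B3LYP-D3(BJ)/def2-SVP in the gas phase that comes to 63.7 kcal/mol.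

Do the bonds change together or one after the other? Three bonds are at issue here, two that form and one that breaks. The path runs in one stage. As for the sequence, along the path C8-C6 changes before N1-C6, and along the path N1-C6 lags behind C9-N1. C8-C6 reaches half of its change at 27% of the stretch of the path in which the bonds change, C9-N1 reaches half of its change at 40% of that stretch, and N1-C6 reaches half of its change at 62% of that stretch.

The next place to look is N1-C6, the bond that is lost, with the two new bonds beside it in the ring. At 75% of the stretch of the path in which the bonds change the electronic energy at B3LYP-D3(BJ)/def2-SVP in the gas phase is 33.9 kcal/mol above the complex of the two partners, with C8-C6 at 1.56 Å (bond order 0.95), C9-N1 at 1.55 Å (0.89), N1-C6 at 1.87 Å (0.36). The point at 75% of that stretch is not the path's end: its energy stands 32.9 kcal/mol above the minimum at the product end of the path. The calculation gives a reaction energy of 1.0 kcal/mol in electronic energy between the minima at the two ends of the path at B3LYP-D3(BJ)/def2-SVP in the gas phase. This step's reaction energy is better taken from ωB97M-V/def2-TZVP, which on the same geometries gives -2.5 kcal/mol. In electronic energy the step is therefore downhill, not uphill.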